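`CC[O:3][CH2:5][CH2:6]C`

The bonds that change lie in a ring of three atoms, C5, C6 and H5. In the reactant `CC[O:3][CH2:5][CH2:6]C`, C5 is the carbon next to the ether oxygen O3; it carries H5 and is joined to the methylene carbon C6 of the propyl chain. The whole step is `CC[O:3][CH2:5][CH2:6]C>>CC[O+:3]=[CH-:5].C[CH3:6]`. Reading the two sides against each other gives the list of events. C6-C5 breaks, and the chain is cut between the carbon at oxygen and its neighbour. C5-H5 breaks, and C6-H5 forms, so H5 passes from one ring carbon to the other and leaves with C6 as part of ethane, `CC`. What remains is `[CH-:5]=[O+:3]CC`, in which C5 has given up two of its partners and is drawn with a formal negative charge beside a formally positive O3. The link C5-O3, drawn single in the reactant, rises to a double bond in this fragment.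

Three questions are open. Where do the three ring atoms stand at the two ends of the stretch in which the bonds change? Where on that stretch does the transition state lie? How high is the barrier?

Two conventions come in ahead of the numbers. For the bonds, bond orders are Wiberg bond orders in the IAO basis. For the energies, unless something else is named, an energy here is an electronic energy at B3LYP-D3(BJ)/def2-SVP in the gas phase, and a barrier is counted from the minimum at the reactant end of the path.

The walk starts at the reactant end, and the things to look at there are the two distances from C6, one to C5 and one to H5, beside the bond that still holds H5 on C5. The calculation gives this position of the atoms: 3% into the stretch of the path in which the bonds change, the electronic energy at B3LYP-D3(BJ)/def2-SVP in the gas phase stands at 49.6 kcal/mol above the minimum at the reactant end of the path; C6-H5 is 2.17 Å long (bond order 0.00), C5-H5 is 1.10 Å long (0.95), C6-C5 is 2.12 Å long (0.84).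

The next matter is the top of the path. For its place, the calculation shows that the transition state comes at 33% of the stretch of the path in which the bonds change, and judged by how far the bond changes have come, the transition state is early. As for the form of the profile, the path has a single stage. The progress of each ring bond can be marked singly. For the carbon-carbon bond, C6-C5 is half changed at 35% of the stretch of the path in which the bonds change. For the two bonds to the migrating hydrogen, C5-H5 is half changed at 38% of that stretch, and C6-H5 is half changed at 38% of that stretch.

The height of the top is then the quantity to ask for. The calculation gives an 81.9 kcal/mol barrier in electronic energy above the minimum at the reactant end of the path at B3LYP-D3(BJ)/def2-SVP in the gas phase. On the same geometries, the second method gives an 86.0 kcal/mol barrier in electronic energy above the minimum at the reactant end of the path at ωB97M-V/def2-TZVP//B3LYP-D3(BJ)/def2-SVP in the gas phase.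

What is left is the product end, where the points of interest are the distance between the two fragments along C6-C5, the place of H5 between its two carbons, and the energy at which the pair of products arrives. At that end of the walk, 99% into the stretch of the path in which the bonds change, the electronic energy at B3LYP-D3(BJ)/def2-SVP in the gas phase stands at 68.9 kcal/mol above the minimum at the reactant end of the path; C6-H5 is 1.11 Å long (bond order 0.90), C5-H5 is 2.01 Å long (0.06), C6-C5 is 2.84 Å long (0.06).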